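Can you take me through this ring closure and tell me how high its barrier is?

Start from the groups that the drawing puts on and next to the reacting atoms, with the whole reaction in view: `COC[C:6](/[CH:9]=[CH:8]\[CH:4]=[CH2:5])=[C:3]=O>>COC[C:6]1=[CH:9][CH:8]=[CH:4][CH2:5][C:3]1=O`.

The step drawn here, read from left to right, is a six-electron ring closure of a dienylketene to a cyclohexa-2,4-dienone.

The reactant `[CH2:5]=[CH:4]/[CH:8]=[CH:9]\[C:6](=[C:3]=O)COC` is a chain of carbons with a ketene at one end and a methylene end at the other. C3 is the central carbon of the ketene: it carries the oxygen by one double bond and C6 by another, and it bears no hydrogen. C6 is the other ketene carbon. It bears two carbon groups and no hydrogen: the methoxymethyl group, whose ether oxygen stands one carbon away from C6, and the dienyl chain, which starts at C9. Along that chain, C9 and C8 are joined by a double bond, C8 and C4 by a single bond, and C4 and C5 by a double bond. C9, C8 and C4 each bear one hydrogen, and C5 is the methylene end with two. The double bond between C9 and C8 is drawn with C6 and C4 on the same side.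

The two atoms to be joined, C3 and C5, belong to this one molecule, and neither carries the methoxymethyl group. C3-C5 forms, and no bond breaks. C3-C6 drops to a single bond, C6-C9 rises to a double bond, C9-C8 drops to a single bond, C8-C4 rises to a double bond, and C4-C5 drops to a single bond. Every hydrogen stays on its carbon.

The product `COC[C:6]1=[CH:9][CH:8]=[CH:4][CH2:5][C:3]1=O` has a new six-membered carbon ring. In it, C3 is a ketone carbon bonded to C5 and C6, C5 is a methylene group, and C6 bears the methoxymethyl group on a ring double bond.

Both barriers count from the reactant at its lowest located minimum, at B3LYP-D3(BJ)/def2-SVP, with geometries and harmonic frequencies of that level, as an ideal gas at 298.15 K and 1 atm; in this class one molecule passes through the saddle point. A Gibbs free energy of activation adds to the electronic barrier the changes in zero-point energy, thermal enthalpy and, times minus the temperature, entropy. The barrier goes from 9.2 kcal/mol in electronic energy to 10.9 kcal/mol in free energy: by +1.7 kcal/mol. The entropy term alone comes to +2.7 kcal/mol: a single molecule keeps its translation and nearly all its rotation on the way to the saddle point. 66 reactions of the class are counted: their median correction is +1.3 kcal/mol, and four of five run from +0.7 kcal/mol to +2.1 kcal/mol; here it lies inside that range. Among these reactions a correction of +1.3 kcal/mol brought the electronic barrier to the one in free energy, within a margin of 0.8 kcal/mol, in at least four cases in five. For this reaction the sum is 10.5 kcal/mol, the computed barrier 10.9 kcal/mol: a gap of 0.4 kcal/mol, inside the margin.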